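The bonds to be made and broken are read off the labelled reaction `CC(=O)[N-:2]/[N+:6](C)=[N:7]/C.C=CC[CH:8]=[CH2:3]>>C=CC[C@@H:8]1[N:2](C(C)=O)[N:6](C)[N:7](C)[CH2:3]1`. As drawn, from left to right, this step is a 1,3-dipolar cycloaddition of an azimine to an alkene. Two bonds form, N7-C3 and N2-C8. N7-N6 drops to a single bond and C3-C8 drops to a single bond, and each of these two links remains in place between the same pair of atoms.

The azimine `C/[N:7]=[N+:6](\C)[N-:2]C(C)=O` is an open chain of three nitrogen atoms, N2, N6 and N7, and the molecule as a whole is neutral. N2, at one end of the chain, carries the formal negative charge and an acetyl group, attached through its carbonyl carbon. N6, the central nitrogen, carries the formal positive charge and a methyl group; it is joined to N2 by a single bond and to N7 by a double bond. N7, at the other end of the chain, bears a methyl group.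

The partner `C=CC[CH:8]=[CH2:3]` is a chain of five carbon atoms with a terminal double bond at each end and one methylene group between the two double bonds. One of these double bonds reacts. C3 is its terminal methylene carbon, and C8 is the carbon next to it, bearing one hydrogen and an allyl group that reaches the product unchanged.

What is new in the product is a saturated five-membered ring of N2, N6, N7, C3 and C8, neutral at every atom; each ring nitrogen carries its original substituent, C3 is a ring methylene, and C8 is a stereocentre bearing hydrogen and the allyl group.

Both barriers are electronic energies in the gas phase, counted from the separated molecules, on geometries from B3LYP-D3(BJ)/def2-SVP. 13.1 kcal/mol at M06-2X/def2-TZVP, 12.2 kcal/mol at ωB97M-V/def2-TZVP: this step's barrier moves by -0.9 kcal/mol between the two. The 162 steps of its class computed alike show -0.6 kcal/mol in the median for that change, eight of ten between -1.4 kcal/mol and +0.2 kcal/mol: this step lies inside that span. What to allow for on a next step of this class computed alike: 0.8 kcal/mol around the barrier at M06-2X/def2-TZVP with the class's median added, as in eight of ten or more of these steps. This step's own sum, 12.5 kcal/mol, misses its barrier at ωB97M-V/def2-TZVP by 0.3 kcal/mol: within the allowance; without the median added the miss is 0.9 kcal/mol; this step is itself among the 162 steps counted.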